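How high is the barrier on each path, endo and exo, when butadiene adds across the carbonyl of this chlorinated aldehyde?

Good question, and we can take it slowly, beginning with what the drawing tells us. The diene is `[CH2:7]=[CH:3][CH:5]=[CH2:4]`. Its four carbons carry only hydrogens: C7 and C4 are the two methylene ends, and C3 and C5 are the inner carbons between them. The partner is `Clc1ccccc1[CH:2]=[O:6]`. Its carbonyl carbon C2 bears one hydrogen and a benzene ring, and O6 is bonded to C2 alone. The ring holds a chlorine on the carbon next to the one that carries C2, so the chlorine sits in the ortho position.

Put the two molecules together and you have `[CH2:7]=[CH:3][CH:5]=[CH2:4].Clc1ccccc1[CH:2]=[O:6]>>Clc1ccccc1[C@H:2]1[CH2:7][CH:3]=[CH:5][CH2:4][O:6]1`. Read the labels across the arrow. Two bonds form: C7-C2 and C4-O6. C2-O6 drops to a single bond, C7-C3 drops to a single bond, C5-C4 drops to a single bond, and C3-C5 rises to a double bond. The product `Clc1ccccc1[C@H]1CC=CCO1` has a six-membered ring with one oxygen in it, and the chlorinated aryl group stands on the carbon next to that oxygen.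

Here is the fork. Both paths make these two bonds and end in this product, so the bonds themselves cannot tell them apart; the paths go by two names, endo and exo. In each, the reacting atoms form a ring of six atoms at the transition state.

Before any number, look at how someone might reason from the structures alone. The forecaster reasoned that the chlorinated ring on C2 would be the one feature separating the paths. It expected no strong orbital help from a plain aryl ring. The forecaster pictured a balance between the room the ring would take up and an attraction in the endo arrangement between its flat face and the diene. The forecaster thought that the attraction should outweigh that cost, because the ring could twist its chlorine away from the diene. The forecaster expected that the endo path would have the lower barrier. The forecaster judged that these forces would be weak and partly cancelling, and it reasoned that the gap should reflect that balance.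

Unless something else is named, an energy here is an electronic energy at ωB97M-V/def2-TZVP on geometries from B3LYP-D3(BJ)/def2-SVP in the gas phase and a barrier is counted from the separated molecules. The blind forecast that the endo path would have the lower barrier holds: the barrier in electronic energy above the separated molecules at ωB97M-V/def2-TZVP//B3LYP-D3(BJ)/def2-SVP in the gas phase on the endo path, 23.3 kcal/mol, is lower than that on the exo path, 25.3 kcal/mol. On the size of the gap, the blind forecast of 1.3 kcal/mol for the gap by which the endo path would lie below the other, both barriers taken in electronic energy above the separated molecules at ωB97M-V/def2-TZVP//B3LYP-D3(BJ)/def2-SVP in the gas phase, came out 0.7 kcal/mol too small, which counts as a hit.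

Those are the two heights you asked about. The endo path is favoured over the exo path, of the paths computed, and the barrier in electronic energy above the separated molecules at ωB97M-V/def2-TZVP//B3LYP-D3(BJ)/def2-SVP in the gas phase of the exo path lies 2.0 kcal/mol above that of the endo path.

Next, what do the two transition states look like? Take the two new bonds in turn. One convention comes first: the charges are IAO charges and the bond orders are of Wiberg's kind, in the IAO basis, at B3LYP-D3(BJ)/def2-SVP. The transition state is central in both paths. For the bonds themselves, at the endo transition state, C7-C2 and C4-O6 are about equally far along, and C7-C2 and C4-O6 are about equally far along at the exo transition state. Now lay the two paths beside each other: the two paths are about the same in the mean share of their change in bond order that the two forming bonds have made, the charge on C7, the charge on C4, the charge on C2, the charge on O6 and the synchronicity, all at the transition state.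

Turning to the product end of each path, the reaction energy in electronic energy between the separate, relaxed molecules of the two sides at ωB97M-V/def2-TZVP//B3LYP-D3(BJ)/def2-SVP in the gas phase on the endo path, -26.5 kcal/mol, and that on the exo path, -26.5 kcal/mol, are about the same. For a second look at the barriers, the barrier in electronic energy above the separated molecules at B3LYP-D3(BJ)/def2-SVP in the gas phase on the exo path, 19.8 kcal/mol, is higher than that on the endo path, 18.1 kcal/mol.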